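`CC(C)(c1cc(F)cc(F)c1)[C:6]#[CH:5].Cl[B:9](Cl)[Cl:7]`

Let us look at the board before we touch any energy. The alkyne has one end, C5, carrying its hydrogen, while the other end, C6, is joined to a carbon that bears two methyl groups and a phenyl ring with two fluorines. The second molecule is a boron atom, B9, with three chlorines on it, one of which we label Cl7.

We write the whole step out: `CC(C)(c1cc(F)cc(F)c1)[C:6]#[CH:5].Cl[B:9](Cl)[Cl:7]>>CC(C)(c1cc(F)cc(F)c1)/[C:6](=[CH:5]/[B:9](Cl)Cl)[Cl:7]`.

As drawn, from left to right, this step is a haloboration of an alkyne, boron and the halogen adding to one side over four centres.

Now we read the two sides against each other. C5-B9 is a new bond, C6-Cl7 is a new bond, and B9-Cl7 is lost. C5-C6 is drawn triple on the left and double on the right. On the right, B9 keeps two chlorines and C5 keeps its hydrogen.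

We have the saddle point and the minima on both sides from an optimisation at B3LYP-D3(BJ)/def2-SVP in the gas phase. Every other level we discuss today is a single point on those structures.

That leaves us with open questions. How high is the barrier for this step? How much energy separates the two sides? And how far do those numbers differ from level to level?

Let us fix the convention: unless something else is named, barriers are counted from the separated molecules and given in electronic energy, in the gas phase, at B3LYP-D3(BJ)/def2-SVP.

We begin with the level of the optimisation, where the calculation finds a 5.9 kcal/mol barrier in electronic energy above the separated molecules at B3LYP-D3(BJ)/def2-SVP in the gas phase. Across the step, this level has a -24.0 kcal/mol reaction energy in electronic energy between the separate, relaxed molecules of the two sides at B3LYP-D3(BJ)/def2-SVP in the gas phase.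

Next we change the basis set alone, and the step now comes out with a 10.2 kcal/mol barrier in electronic energy above the separated molecules at B3LYP-D3(BJ)/def2-TZVP//B3LYP-D3(BJ)/def2-SVP in the gas phase. For the two sides we write down a -20.1 kcal/mol reaction energy in electronic energy between the separate, relaxed molecules of the two sides at B3LYP-D3(BJ)/def2-TZVP//B3LYP-D3(BJ)/def2-SVP in the gas phase. With B3LYP-D3(BJ)/def2-SVP as the reference, B3LYP-D3(BJ)/def2-TZVP//B3LYP-D3(BJ)/def2-SVP gives a barrier, counted from the separated molecules, that is 4.3 kcal/mol higher, in electronic energy in the gas phase.

Now we change the functional, and we take two basis sets in turn. With the first of them, the board gets an 11.7 kcal/mol barrier in electronic energy above the separated molecules at M06-2X/6-311+G(d,p)//B3LYP-D3(BJ)/def2-SVP in the gas phase. Beside it we note a -19.3 kcal/mol reaction energy in electronic energy between the separate, relaxed molecules of the two sides at M06-2X/6-311+G(d,p)//B3LYP-D3(BJ)/def2-SVP in the gas phase. With B3LYP-D3(BJ)/def2-SVP as the reference, M06-2X/6-311+G(d,p)//B3LYP-D3(BJ)/def2-SVP gives a barrier, counted from the separated molecules, that is 5.8 kcal/mol higher, in electronic energy in the gas phase.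

With the second basis set, we write a 14.0 kcal/mol barrier in electronic energy above the separated molecules at M06-2X/def2-TZVP//B3LYP-D3(BJ)/def2-SVP in the gas phase. The entry for the two sides is a -18.1 kcal/mol reaction energy in electronic energy between the separate, relaxed molecules of the two sides at M06-2X/def2-TZVP//B3LYP-D3(BJ)/def2-SVP in the gas phase. With B3LYP-D3(BJ)/def2-SVP as the reference, M06-2X/def2-TZVP//B3LYP-D3(BJ)/def2-SVP gives a barrier, counted from the separated molecules, that is 8.1 kcal/mol higher, in electronic energy in the gas phase.

One more functional remains, and we return to the basis set we started from. Here the calculation has an 8.7 kcal/mol barrier in electronic energy above the separated molecules at ωB97X-D/def2-SVP//B3LYP-D3(BJ)/def2-SVP in the gas phase. Its entry for the two sides is a -22.9 kcal/mol reaction energy in electronic energy between the separate, relaxed molecules of the two sides at ωB97X-D/def2-SVP//B3LYP-D3(BJ)/def2-SVP in the gas phase. With B3LYP-D3(BJ)/def2-SVP as the reference, ωB97X-D/def2-SVP//B3LYP-D3(BJ)/def2-SVP gives a barrier, counted from the separated molecules, that is 2.8 kcal/mol higher, in electronic energy in the gas phase.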